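How high is the barrier for this step, and what does its transition state look like?

Seeing `O=c1o[cH:8][cH:3][cH:5][cH:2]1.CS(=O)(=O)[C:7](C)=[CH2:1]>>CS(=O)(=O)[C@:7]1(C)[C@H:2]2C(=O)O[C@H:8]([CH:3]=[CH:5]2)[CH2:1]1`, the forecaster thought of the ring chain C8, C3, C5, C2 as a four-carbon diene that would close onto the alkene carbons C1 and C7. As drawn, from left to right, this step is a Diels-Alder reaction of a 2-pyrone with an alkene. Partner A is `O=c1[cH:2][cH:5][cH:3][cH:8]o1`, which bears C2, C3, C5 and C8, and partner B is `[CH2:1]=[C:7](C)S(C)(=O)=O`, which bears C1 and C7.

Read the drawing closely and you find the methyl group and the methylsulfonyl group both on C7, while C1 is a methylene end. Within the ring, C8 is bonded to the ring oxygen and C2 to the carbonyl carbon. Two bonds form: C8-C1 and C2-C7.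

The forecaster reasoned that the sulfonyl group would make C1 the electron-poor end of the alkene. It reasoned, mistakenly, that the ring oxygen would push electron density onto C8 and that C8 would be the more nucleophilic end of the diene; the oxygen in fact makes the far end, C2, the more nucleophilic one. The forecaster concluded that C8-C1 should be the strongly developed bond, clearly forming at the transition state. It argued that C2-C7 would be considerably longer because C2 would be electron-poor beside the carbonyl group (again a mistake, as C2 is the more electron-rich end of the diene) and the two substituents on C7 would impede the approach. The forecaster judged the transition state to be central. For the barrier it reasoned that the ring would have to give up some of its stabilisation, that the sulfonyl group would activate the alkene less strongly than a cyano or carbonyl group would, and that organising two partners would cost entropy. The forecaster concluded with one free-energy figure, counted from the complex of the two partners.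

Now let us turn to the calculation and go through these items in turn. Begin with the two new bonds. The path ends with C8-C1 at 1.54 Å at the product end of the path, and the optimised saddle point has C8-C1 at 2.07 Å at the transition state. The forecast of 2.12 Å for C8-C1 came out 0.05 Å too long, which counts as a hit. At C7 the product has C2-C7 at 1.57 Å at the product end of the path, while the saddle point shows C2-C7 at 2.33 Å at the transition state. The forecast of 2.50 Å for C2-C7 came out 0.17 Å too long.

We need a yardstick for the next question: by bond order is meant the Wiberg bond order in the IAO basis, by charge the IAO charge, at B3LYP-D3(BJ)/def2-SVP. How far have the two new bonds come by the saddle point? The computed structure has C8-C1 with a bond order of 0.46 at the transition state and C2-C7 with a bond order of 0.33. Inside the ring of partner A, the same point has C5-C3 with a bond order of 1.49, C2-C5 with a bond order of 1.37 and C3-C8 with a bond order of 1.31. The alkene of partner B shows C7-C1 with a bond order of 1.43. C8-C1 stands at 47% of its change in bond order, and C2-C7 stands at 35% of its change in bond order. The two forming bonds have made 41% of their change in bond order on average. The blind forecast that the transition state would be central holds: this is a central transition state. Along the path the bonds change in one stage.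

Now the energy of the step, and a convention is needed: the level is PBE0-D3(BJ)/def2-SVP//B3LYP-D3(BJ)/def2-SVP in the gas phase, the energies are given in free energy (harmonic, 1 atm) and a barrier is counted from the complex of the two partners, unless something else is named. The step as a whole comes with a -19.8 kcal/mol reaction energy at PBE0-D3(BJ)/def2-SVP//B3LYP-D3(BJ)/def2-SVP in the gas phase, in free energy (harmonic, 1 atm), between the minima at the two ends of the path. To see what the climb costs, look at the work of bending each partner and at what the two partners gain from each other. The electronic distortion energy of partner A at B3LYP-D3(BJ)/def2-SVP in the gas phase, 22.8 kcal/mol, is larger than that of partner B, 15.7 kcal/mol. Against that work stands an electronic interaction energy of -28.1 kcal/mol between the two distorted partners at the transition state at B3LYP-D3(BJ)/def2-SVP in the gas phase. Back in free energy, the number still missing is the barrier from the complex. Level after level on the same structures (the saddle point and the minima on both sides, from B3LYP-D3(BJ)/def2-SVP), the barrier in free energy (harmonic, 1 atm) above the complex of the two partners in the gas phase reads 26.4 kcal/mol at B3LYP-D3(BJ)/def2-SVP, 30.4 kcal/mol at B3LYP/6-31G(d), 24.5 kcal/mol at PBE0-D3(BJ)/def2-TZVP, 28.8 kcal/mol at ωB97X-D/def2-SVP and 22.4 kcal/mol at PBE0-D3(BJ)/def2-SVP. The blind forecast of 27.0 kcal/mol for the barrier in free energy (harmonic, 1 atm) above the complex of the two partners at PBE0-D3(BJ)/def2-SVP//B3LYP-D3(BJ)/def2-SVP in the gas phase came out 4.6 kcal/mol too high.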